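Student: In this step, what changes at the reacting atoms, and how far apart do its two barrier figures lie?

Tutor: Begin with the drawing, `C=C(O)[CH:2](C)C[CH:1]1C[O:9]1>>C=C(O)[C:2]1(C)C[CH:1]1C[OH:9]`: C2 carries H2, a methyl group and a hydroxyvinyl group, a methylene link joins C2 to C1, and C1 is a ring carbon of an epoxide. A carbon-carbon bond forms, a hydrogen-oxygen bond forms, a carbon-hydrogen bond breaks and a carbon-oxygen bond breaks: this step and the other members of its class, steps that start from one molecule, taken from two public data sets and computed anew, share this pattern of bonds. Membership goes by the changing bonds and by which of them share an atom, not by what else the molecule bears; the largest member has 10 non-hydrogen atoms.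

Now the details of the reactant, `C=C(O)[CH:2](C)C[CH:1]1C[O:9]1`. In the hydroxyvinyl group, one carbon bears the hydroxyl group and a double bond to a terminal methylene, and that carbon is bonded to C2. The epoxide is a ring of three atoms: C1, O9 and a methylene carbon. C1 also bears one hydrogen, and O9 bears none.

C2-H2 breaks and O9-H2 forms. C1-O9 breaks, which opens the epoxide, and C1-C2 forms. At the saddle point the reacting atoms C1, C2, H2 and O9 form a ring of four atoms.

The product, `C=C(O)[C:2]1(C)C[CH:1]1C[OH:9]`, holds a new ring of three carbons: C1, C2 and the methylene link. C2 now bears the methyl group and the hydroxyvinyl group besides its ring bonds. C1 bears its hydrogen and a hydroxymethyl group, whose oxygen is O9 carrying the former H2.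

Both barriers count from the minimum at the reactant end of the path, at B3LYP-D3(BJ)/def2-SVP, with geometries and harmonic frequencies of that level, as an ideal gas at 298.15 K and 1 atm; in this class one molecule passes through the saddle point. To reach a free energy of activation the electronic barrier is corrected for zero-point energy, for thermal enthalpy and, through minus the temperature times its change, for entropy. In electronic energy the barrier is 65.6 kcal/mol, in free energy 63.1 kcal/mol: this step's correction comes to -2.5 kcal/mol. The class is counted over 34 steps: their median correction is -4.8 kcal/mol, and four in five of them fall between -6.7 kcal/mol and -3.3 kcal/mol; the step told here lies over that range. To estimate a further step of this class, take 4.8 kcal/mol off its electronic barrier and expect to be within 1.9 kcal/mol, as for at least four in five counted steps. Here: 60.8 kcal/mol with the median correction, 63.1 kcal/mol by the calculation: 2.3 kcal/mol apart, outside the margin.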